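Put the two starting materials side by side: `C[C@@H:1]1[N:9]=[N:3][CH2:6][CH:5]=[C:4]1Cl` and `C[C@H:1]1[N:9]=[N:3][CH2:6][CH:5]=[C:4]1C[Si](C)(C)C`. Each is a six-membered ring with two neighbouring nitrogens, N3 and N9, joined by a double bond, and a carbon-carbon double bond between C4 and C5. C1 carries a methyl group and sits between N9 and C4. C6 is a ring methylene between N3 and C5. The one change is the group on C4: a chloro group in one member, a (trimethylsilyl)methyl group in the other.

Now for what has to happen. C1-N9 breaks, C6-N3 breaks, and the two nitrogens leave as `N#N`. In the same step C1-C4 rises to a double bond, C4-C5 drops to a single bond and C5-C6 rises to a double bond. The varied group stands on C4, an atom that keeps all its neighbours, and C4 is directly bonded to C1, one of the two carbons that lose their nitrogen. C6, the other one, lies two bonds from C4.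

What does the swap do to the barrier? Does the bond at C1, right beside the group, look any different from the bond at C6? And where does the step end?

Energies enter here. What follows is electronic energy at ωB97M-V/def2-TZVP on geometries from B3LYP-D3(BJ)/def2-SVP in the gas phase wherever nothing else is named, with each barrier counted from the reactant at its lowest located minimum. For the swap itself, from the chloro member to the (trimethylsilyl)methyl member the barrier in electronic energy above the reactant at its lowest located minimum at ωB97M-V/def2-TZVP//B3LYP-D3(BJ)/def2-SVP in the gas phase goes up by 1.1 kcal/mol, from 11.1 kcal/mol to 12.2 kcal/mol.

Next come the transition states. By bond order is meant the Wiberg bond order in the IAO basis, by charge the IAO charge, at B3LYP-D3(BJ)/def2-SVP. The transition state is early in both members. Start with C1-N9, the bond on the carbon beside the changed group, and hold C6-N3 against it. How long is each? C6-N3 at the transition state of the chloro member, 1.79 Å, is shorter than C1-N9, 1.86 Å. For the other member, C1-N9 at the transition state of the (trimethylsilyl)methyl member, 1.85 Å, is longer than C6-N3, 1.80 Å. How far has each bond come? At the transition state of the chloro member, C1-N9 and C6-N3 are about equally far along, and at the transition state of the (trimethylsilyl)methyl member, C1-N9 and C6-N3 are about equally far along. Setting the members against each other, bond by bond and atom by atom, the two members are about the same in the C1-N9 distance, the C6-N3 distance, the charge on C1, the charge on C6, the charge on N3 and the charge on N9, all at the transition state.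

Where does the step end? Each member gives off the nitrogen molecule and leaves an open-chain diene, `C=C/C(Cl)=C/C` or `C=C/C(=C/C)C[Si](C)(C)C`. The reaction energy in electronic energy between the separate, relaxed molecules of the two sides at ωB97M-V/def2-TZVP//B3LYP-D3(BJ)/def2-SVP in the gas phase for the (trimethylsilyl)methyl member, -35.7 kcal/mol, is higher than that for the chloro member, -38.3 kcal/mol.

Finally, the two barriers once again: the barrier in electronic energy above the reactant at its lowest located minimum at B3LYP-D3(BJ)/def2-SVP in the gas phase for the chloro member, 8.3 kcal/mol, and that for the (trimethylsilyl)methyl member, 8.9 kcal/mol, are about the same.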